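`C[C:4](=[CH:9][CH-:5][N+:6](c1ccccc1)=[CH2:1])[CH3:3]>>C[C:4](/[CH:9]=[CH:5]\[N:6](c1ccccc1)[CH3:1])=[CH2:3]`

`C[C:4](=[CH:9][CH-:5][N+:6](c1ccc([N+](=O)[O-])cc1)=[CH2:1])[CH3:3]>>C[C:4](/[CH:9]=[CH:5]\[N:6](c1ccc([N+](=O)[O-])cc1)[CH3:1])=[CH2:3]`

The two reactions shown share their class: either one, taken from left to right as drawn, is a [1,6] shift of hydrogen from a methyl group, cis to the dipole on the far carbon of the vinyl group, to the methylene end of a vinyl azomethine ylide, giving an N-methyl-1-aminodiene.

The phenyl member and the 4-nitrophenyl member have the same reacting chain, with the same atom labels on each side of the arrow. On the left of each stands one molecule, a vinyl azomethine ylide. N6 carries a formal plus charge and a double bond to the methylene carbon C1, and its neighbour C5 carries a formal minus charge. C5 is bonded to C9, and C9 is double-bonded to C4, which bears two methyl groups. One of those methyl carbons is C3, and it holds the hydrogen H3. On the right of each stands one molecule again, an aminodiene, and the formal charges on N6 and C5 are gone. In both members the right-hand side has a new bond, H3-C1, and H3-C3 is lost. C1 is now a methyl group on N6, and C3 is a methylene end. C3-C4 rises to a double bond, and so does C9-C5. C4-C9 drops to a single bond, and so does N6-C1. The one group that differs is the aryl group on N6: a plain ring in the phenyl member, and in the 4-nitrophenyl member the same ring with a nitro group added. On both sides of each reaction, the ring stands directly on N6, an atom whose bonds change. The nitro group stands on no such atom and next to none: it lies across the ring from N6.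

Neither the level nor the medium changes: each number is a reaction energy at B3LYP-D3(BJ)/def2-SVP in the gas phase; two reaction energies within 1.0 kcal/mol of each other are too close to call; otherwise the more negative one is named as the lower; either member's reaction energy is a difference between the reactant and the product, each at its lowest located minimum: right-hand side less left-hand side; reactants and products keep the structures optimised at B3LYP-D3(BJ)/def2-SVP, where their harmonic frequencies are computed as well; the conditions behind a free energy are an ideal gas at 1 atm for each molecule, and 298.15 K. The phenyl member has a reaction energy of -22.5 kcal/mol in electronic energy, the 4-nitrophenyl member one of -28.4 kcal/mol, so that the 4-nitrophenyl member lies 5.9 kcal/mol lower. In free energy, -20.7 kcal/mol is computed as the reaction energy of the phenyl member, -25.7 kcal/mol as that of the 4-nitrophenyl member, so that the 4-nitrophenyl member lies 5.0 kcal/mol lower. The difference, the 4-nitrophenyl member's reaction energy less the phenyl member's, is itself a reaction energy: that of a formal exchange, the 4-nitrophenyl member's reaction run forwards and the phenyl member's run backwards. Between electronic energy and free energy the shifts in reaction energy are +1.8 kcal/mol for the phenyl member, +2.7 kcal/mol for the 4-nitrophenyl member; the difference between the two changes by 0.9 kcal/mol, from -5.9 kcal/mol to -5.0 kcal/mol. In this class, where 58 pairs of 63 reactions are counted, the median shift of a reaction energy is 1.4 kcal/mol in size, the median change of a difference 0.4 kcal/mol; eight in ten differences change by 1.4 kcal/mol or less; ranking is possible in electronic energy for 51 pairs: in free energy the ranking comes out the same in 48, opposite in none, too close to call in 3; the pairs counted for the class include this pair. Given a further pair from this class, estimate the difference in free energy by the one in electronic energy; eight times out of ten the two lie within 1.4 kcal/mol; in 48 of the 51 ranked pairs the lower member stays the same; for a single reaction energy the median shift is 1.4 kcal/mol: at least twice a difference's 0.4 kcal/mol; whether the harmonic treatment is right in itself, these counts do not say. Held against that rule, this pair's difference changes by 0.9 kcal/mol, within the rule's 1.4 kcal/mol; and the 4-nitrophenyl member keeps the lower reaction energy from electronic energy to free energy.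

How often such an estimate holds was counted on some computed cases of the class; for further cases it may hold less often.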